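`c1c(=O)n(n[c:1](-[c:7]2n3ccccc3[n:4][c:5]2-[c:9]2[cH:3]cc(c[c:6]2[F:10])F)[cH:2]1)-c1c(Cl)cccc1Cl`

How high is the barrier to turning the difluorophenyl ring about C5-C9? The molecule is drawn here: `c1c(=O)n(n[c:1](-[c:7]2n3ccccc3[n:4][c:5]2-[c:9]2[cH:3]cc(c[c:6]2[F:10])F)[cH:2]1)-c1c(Cl)cccc1Cl` The difluorophenyl ring sits on C5 of the fused ring system, and its neighbour C7 carries the pyridazinone ring through C1-C7, with a dichlorophenyl ring on that pyridazinone's nitrogen. The step is a turn about the bond linking two aromatic rings, by way of the flat form. Next to the axis, C6 bears a fluorine, C3 bears a hydrogen, C7 bears an aryl ring and N4 is bare. In the flat form C7 lines up with C3, and N4 with C6. OrbMol v2 (a neural network potential) provided energies and coordinates.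

The forecaster worked from the drawing alone. At the outset the phenyl ring was judged unable to lie in the plane of the fused core, with the pyridazinone on the adjacent carbon turned as well, the rings loosely stacked and geared. The forecaster took this passage to be the cheaper one, because hydrogen rather than fluorine entered the crowded side and the outer angles of the imidazole-type ring splayed the substituents apart. H3 was thought able to press against the face of the pyridazinone if that ring turned toward perpendicular, relieving most of the clash at some cost in its own conjugation. On the other side, the fluorine and the N4 lone pair were expected to repel each other with nothing to compensate. Regained conjugation between the phenyl ring and the electron-rich heterocycle was counted as offsetting part of the penalty, and the sum pointed to a modest barrier.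

The calculation follows the ring along the whole passage. The twist about C5-C9 runs from about 55° through 11° at the top to about 60°. For the twist at the start the guess came to 45°, about 10° too narrow. The group joined through C1-C7 turns as well. At the top, where C7 meets C3, C1···H3 is down to 2.42 Å. Where N4 passes C6, the nearest approach is N4···F10 at 2.67 Å. C5-C9 stands at 1.48 Å at the top, against 1.47 Å at the outset and 1.47 Å at the finish. The zero is the first minimum, with gas-phase electronic energy, unless said otherwise. The turn passes through a saddle point 6.3 kcal/mol above the start in electronic energy. A single starting conformer lies behind the barrier. For the barrier in electronic energy the forecast came to 4.2 kcal/mol, 2.1 kcal/mol too low. The second minimum sits 3.3 kcal/mol above the first in electronic energy. The finish then faces a return barrier of 3.0 kcal/mol in electronic energy. The potential aims to copy ωB97M-V with def2-TZVPD. The calculation also gives a free energy barrier of 6.6 kcal/mol at 298 K (low modes after Grimme). In free energy at 298 K the end lies at 3.2 kcal/mol against the start. Only this passage was computed, not the one that brings C7 past C6.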